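The forecaster thought first of a hydrogen shift between neighbours. I start from the same drawing: `O=C(CO)[CH:1]=[O:4]>>[O-]C(CO)=[C+:1][OH:4]`. In the reactant `[O:4]=[CH:1]C(=O)CO` the hydrogen H1 sits on C1, and C1 is doubly bonded to O4. In the product `[O-]C(=[C+:1][OH:4])CO` the former H1 sits on O4. I list what has to change. C1-H1 breaks. O4-H1 forms. C1 and O4 are bonded to each other, so the three reacting atoms close a ring of three.

Now the reasoning from the structures alone. The forecaster reasoned that a hydrogen bridging two directly bonded atoms would have poor orbital overlap. It reasoned that the barrier should therefore be very high. The forecaster thought the neighbouring ketone group would stabilise the product, and that this should bring the barrier down somewhat. It reasoned further that a pure functional with a small basis would underestimate hydrogen-transfer barriers, so it expected a value below its figure for simple aldehydes.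

On the geometry, the forecaster argued that the small ring should keep both distances to H1 short. It expected the bond at carbon to be substantially stretched. It expected the bond at oxygen to be fairly well formed. The forecaster judged the step to be strongly uphill, so it expected a transition state that would look like the product. It concluded that the transition state would be late.

That is the forecast. I commit to it and turn to the calculation.

The saddle point and the energies at B97-D3/def2-mSVP are those of the data set of Grambow, Pattanaik and Green: electronic energies in the gas phase, each side as the set optimised it. The set checked that the motion of the imaginary mode fits the bonds that change and reports no path followed down from the saddle point. Bond orders (Wiberg, IAO basis) and IAO charges are ours, at B3LYP-D3(BJ)/def2-SVP on the set's geometries, as is any energy named at that level.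

I take the geometry before anything else. The breaking bond comes up as C1-H1 measuring 1.11 Å in the reactant and C1-H1 measuring 1.27 Å at the transition state. On that stretched bond, the forecast of 1.28 Å for C1-H1 came out 0.01 Å too long, which counts as a hit.

Next the new bond. The optimised saddle point has O4-H1 measuring 1.19 Å, to be set beside O4-H1 measuring 0.98 Å in the product. The blind forecast of 1.17 Å for O4-H1 at the transition state came out 0.02 Å too short, which counts as a hit.

The motion at the saddle point carries a single imaginary frequency of 1950i cm-1.

What do the bond orders say about this one picture? I find a bond order of 0.46 for C1-H1 at the transition state and a bond order of 0.36 for O4-H1. The carbon-oxygen bond of the ring shows a bond order of 1.75 for C1-O4.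

I check the charges, each atom against itself. The hydrogen carries 0.12 e on H1 in the reactant and 0.39 e on H1 at the transition state. The carbon has 0.22 e on C1 in the reactant and 0.02 e on C1 at the transition state. The oxygen has -0.33 e on O4 in the reactant and -0.40 e on O4 at the transition state.

How far has each bond come? In shares of the change: C1-H1 has made 49% of its change in bond order, and O4-H1 has made 39% of its change in bond order. As one figure, the two forming and breaking bonds have made 44% of their change in bond order on average. Regarding the look of the saddle point, the blind forecast that the transition state would be late does not hold: the saddle point is central.

Now the energies. Between the two sides the calculation gives a reaction energy of 53.6 kcal/mol. The way back has a reverse barrier of 33.1 kcal/mol above the product. The forward climb comes out as an 86.7 kcal/mol barrier above the reactant. Here the blind forecast of 72.0 kcal/mol for the barrier came out 14.7 kcal/mol too low.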